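In `O=[C:4]1[CH2:2][C@@H:9](Cl)[CH2:1]1>>O=[C:4]=[CH2:2].Cl[CH:9]=[CH2:1]`, the ring bears a carbonyl oxygen on C4 and a chlorine atom on C9. As drawn, from left to right, this step is a [2+2] cycloreversion of a cyclobutanone to a ketene and an alkene. The reactant `O=[C:4]1[CH2:2][CH:9](Cl)[CH2:1]1` is a four-membered ring of carbon atoms, running C4, C2, C9, C1. C4 is the carbonyl carbon and carries no hydrogen. C2 and C1 are methylene groups, each bonded to both C4 and C9, and C9 carries one hydrogen beside its chlorine. The product side holds two separate molecules. One is ketene, `[CH2:2]=[C:4]=O`, built from C4, its oxygen and C2. The other is chloroethene, `[CH2:1]=[CH:9]Cl`, built from C9, its chlorine and C1. C2-C9 breaks, and C1-C4 breaks. C2-C4 rises to a double bond, which gives C4 two double bonds, one to oxygen and one to C2. C9-C1 rises to a double bond, with the chlorine and one hydrogen on C9 and two hydrogens on C1. Both levels are run on one set of geometries, from B3LYP-D3(BJ)/def2-SVP; a reaction energy is the difference between the separate, relaxed molecules of the two sides; the comparison is of electronic energies in the gas phase. The reaction energy of this step is 27.1 kcal/mol at B3LYP-D3(BJ)/def2-SVP, 20.9 kcal/mol at B3LYP-D3(BJ)/def2-TZVP: a shift of -6.2 kcal/mol. Among the 53 steps counted for this class, shifts run from -7.3 kcal/mol to -6.1 kcal/mol in eight cases of ten, with a median of -6.6 kcal/mol; this step is among those counted and lies inside that span. As to a further step of the class, the reaction energy at B3LYP-D3(BJ)/def2-TZVP is estimated as the one at B3LYP-D3(BJ)/def2-SVP less 6.6 kcal/mol, with a margin of 0.7 kcal/mol, as far as that span reaches from the median; such a margin covers the move from one level to the other and says nothing of the error left at the second. On this step: 27.1 kcal/mol less 6.6 kcal/mol gives 20.5 kcal/mol, where B3LYP-D3(BJ)/def2-TZVP gives 20.9 kcal/mol, 0.4 kcal/mol away, inside the margin.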